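`C[C:9]#[N+:1][O-:3].c1cncc([CH:6]=[CH2:2])c1>>C[C:9]1=[N:1][O:3][C@H:6](c2cccnc2)[CH2:2]1`

`Fc1ccc([C:9]#[N+:1][O-:3])cc1.c1cncc([CH:6]=[CH2:2])c1>>Fc1ccc([C:9]2=[N:1][O:3][C@@H:6](c3cccnc3)[CH2:2]2)cc1`

Each of the two reactions drawn here, read from left to right, is a 1,3-dipolar cycloaddition of a nitrile oxide to an alkene.

The single change between the two structures is the group on C9 of the nitrile oxide: the methyl member has a methyl group on that carbon, the 4-fluorophenyl member a benzene ring with fluorine on the ring carbon opposite the one bonded to C9. C9 is itself a reacting atom, one end of a new bond, so the varied group stands directly on an atom that gains a bond. In each member the nitrile oxide is a linear chain of C9, N1 and O3, drawn with a positive charge on N1 and a negative charge on O3. The partner is the same molecule in both members: a pyridine ring bearing a vinyl group, with one ring carbon between the ring nitrogen and the carbon that holds the vinyl group. Its terminal methylene carbon is C2, and C6 is the vinyl carbon bonded to the ring. In both members C9-C2 forms and O3-C6 forms; the drawings show no bond that breaks. C9-N1 drops to a double bond, and C2-C6 drops to a single bond. Each product is a neutral five-membered ring of C9, N1, O3, C6 and C2. The group from the nitrile oxide stays on C9, now doubly bonded to N1, and the pyridine ring stays on C6.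

At 1.0 kcal/mol or less a gap counts as too close to call; for either member a barrier is the height above the separated molecules; each structure is the one optimised in the gas phase, with the solvent model added by a single-point calculation; all barriers here are electronic energies from one level, B3LYP-D3(BJ)/def2-SVP.

In the gas phase, the methyl member has a barrier of 8.0 kcal/mol and the 4-fluorophenyl member one of 7.1 kcal/mol; the gap, 0.9 kcal/mol, is too close to call.

For the methyl member the barrier in a conductor-like polarizable continuum model of acetonitrile is 9.3 kcal/mol, for the 4-fluorophenyl member it is 7.9 kcal/mol; the 4-fluorophenyl member's is the lower by 1.4 kcal/mol.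

Between the gas phase and the conductor-like model of acetonitrile the two barriers move by +1.3 kcal/mol (the methyl member) and +0.8 kcal/mol (the 4-fluorophenyl member); the gap, the 4-fluorophenyl member's barrier less the methyl member's, goes from -0.9 kcal/mol to -1.4 kcal/mol: a move of 0.5 kcal/mol.

Among 781 counted pairs that 884 reactions of the class form, the median size of a barrier's move is 1.6 kcal/mol, that of a gap's move 0.3 kcal/mol; 0.7 kcal/mol or less is the move of eight gaps in ten; 445 of the pairs have a gap that is called in the gas phase: in the conductor-like model of acetonitrile the order is kept in 388 of these, turned round in 1 and too close to call in 56; the count takes in this pair too.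

Where a further pair of the class comes in, the gap in the gas phase stands for the gap in the conductor-like model of acetonitrile, give or take 0.7 kcal/mol in eight cases of ten; a barrier by itself moves by 1.6 kcal/mol in the median, at least twice as far as a gap (0.3 kcal/mol); these numbers are on the change of medium alone, not on how true the continuum model is.

The gap of this pair moves by 0.5 kcal/mol, which lies within the 0.7 kcal/mol that covers eight cases of ten; in the gas phase the two are too close to call; in the conductor-like model of acetonitrile the 4-fluorophenyl member has the lower barrier.

How often such an estimate holds was counted on some computed cases of the class; for further cases it may hold less often.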